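I start at the reactant end of the path, with the step as drawn: `COC(=O)C[C:7]#[N+:4][S-:1].C[C:5](C)=[N:2]C(F)(F)F>>COC(=O)C[C:7]1=[N:4][S:1][N:2](C(F)(F)F)[C:5]1(C)C`. The step drawn here, read from left to right, is a 1,3-dipolar cycloaddition of a nitrile sulfide to an imine. This way round is one of two ways in which these two partners could add; calculation alone does not settle which way such partners take in an experiment.

I read the two structures the way I read any pair of reagents on a scheme. The left-hand molecule is a short chain: a methyl ester group, then a methylene carbon, then C7. C7 is tied to N4 by a triple bond, N4 carries a formal plus charge, and S1 closes the chain with a formal minus charge. The other molecule has C5 carrying two methyl groups and a double bond to N2, and N2 carries the trifluoromethyl group.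

The product on the right holds a five-membered ring. Going round that ring from C7, the atoms are N4, S1, N2 and C5, and C5 closes back onto C7. The ester side chain stays on C7, the two methyl groups stay on C5, and the trifluoromethyl group stays on N2. Two bonds form: C7-C5 and S1-N2. C5-N2 drops to a single bond. C7-N4 is drawn triple on the left and double on the right. The formal charges on N4 and S1 are gone on the right.

What I want from the calculation is plain: where the transition state lies, how high the climb is, and where the energy ends up. For the numbers, here the level is B3LYP-D3(BJ)/def2-SVP in the gas phase, energies are told in electronic energy and a barrier is measured from the complex of the two partners, save where something else is named. For the bonds, by bond order is meant the Wiberg bond order in the IAO basis, by charge the IAO charge.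

The atom pairs to watch are C7 with C5 and S1 with N2: the point at 4% of the stretch of the path in which the bonds change has an electronic energy at B3LYP-D3(BJ)/def2-SVP in the gas phase of 11.6 kcal/mol above the complex of the two partners, with 2.62 Å for C7-C5 (bond order 0.06), 2.80 Å for S1-N2 (0.05).

Where does the transition state lie? The transition state comes at 39% of the stretch of the path in which the bonds change. How high is that climb? Here the calculation finds a barrier that comes to 20.0 kcal/mol above the complex of the two partners, in electronic energy at B3LYP-D3(BJ)/def2-SVP in the gas phase. Beside it stands a barrier that comes to 23.3 kcal/mol above the complex of the two partners, in electronic energy at ωB97M-V/def2-TZVP//B3LYP-D3(BJ)/def2-SVP in the gas phase.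

Is that transition state early or late? Early or late is judged here by the bond orders: on average the two forming bonds have come 35% of their way at the transition state (early under 40%, late over 60%), which makes it early; the place on the way, in per cent of the stretch, is a second measure. Along the path the bonds change in one stage.

Next along the path, C7-C5 and S1-N2 are again the bonds to read: the point at 51% of the stretch of the path in which the bonds change has an electronic energy at B3LYP-D3(BJ)/def2-SVP in the gas phase of 17.3 kcal/mol above the complex of the two partners, with 1.90 Å for C7-C5 (bond order 0.61), 2.47 Å for S1-N2 (0.42).

At 51% of that stretch the path is not yet at its end: the energy there lies 35.1 kcal/mol above the minimum at the product end of the path. The step as drawn has a reaction energy that comes to -17.8 kcal/mol between the minima at the two ends of the path, in electronic energy at B3LYP-D3(BJ)/def2-SVP in the gas phase. With the geometries unchanged, a better level, ωB97M-V/def2-TZVP, gives this step a reaction energy of -28.6 kcal/mol.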